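`C[C:10]([CH3:6])=[CH:7][CH-:3][N+:4]#[C:9]c1ccc(F)cc1`

Two methyl groups sit on C10, one of them being C6 with its hydrogen H6, and C10 is doubly bonded to C7; at the other end of the chain, C9 carries a para-fluorophenyl ring and stands in a triple bond to N4: `C[C:10]([CH3:6])=[CH:7][CH-:3][N+:4]#[C:9]c1ccc(F)cc1>>C[C:10](=[CH2:6])/[CH:7]=[CH:3]\[N:4]=[CH:9]\c1ccc(F)cc1`.

As drawn, from left to right, this step is a [1,6] shift of hydrogen from a methyl group, cis to the dipole on the far carbon of the vinyl group, to the nitrile carbon of a C-vinyl nitrile ylide, giving a 2-azatriene.

The reactant is neutral as a whole and is drawn with two formal charges: a negative charge on C3, which bears one hydrogen, and a positive charge on N4, which stands between C3 and C9. Its chain runs from C6 through C10 and C7 to C3, N4 and C9. The product is an open chain with no formal charges. On the product side H6-C9 is new, and H6-C6 is gone: H6 passes from C6 to C9. C6 is a methylene end in the product, and C9 bears the former H6 beside the aryl ring. C6-C10 rises to a double bond, C7-C3 rises to a double bond, and C10-C7 drops to a single bond. The carbon-nitrogen triple bond of the reactant is drawn as a double bond in the product. Across C7-C3, C10 and N4 are drawn cis; across the carbon-nitrogen double bond, C3 and the aryl ring are drawn trans.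

Electronic energies in the gas phase are used throughout; reaction energies are differences between the reactant and the product, each at its lowest located minimum; both levels are run on one set of geometries, from B3LYP-D3(BJ)/def2-SVP. For this step the calculation gives a reaction energy of -24.7 kcal/mol at B3LYP-D3(BJ)/def2-SVP and of -27.3 kcal/mol at ωB97M-V/def2-TZVP: a shift of -2.6 kcal/mol. For this class (166 counted steps), the median shift is -4.0 kcal/mol, with eight of ten between -5.5 kcal/mol and -2.6 kcal/mol; this step is among those counted and lies at the upper end of that span. On a further step of the class, the class's rule gives that step's reaction energy at ωB97M-V/def2-TZVP as the one at B3LYP-D3(BJ)/def2-SVP less 4.0 kcal/mol; 1.5 kcal/mol is the margin (how far that span reaches from its median); what the margin covers is the shift's spread among the counted steps, not the error of either level. Worked on this step, -24.7 kcal/mol less 4.0 kcal/mol makes -28.7 kcal/mol, where ωB97M-V/def2-TZVP gives -27.3 kcal/mol; the two values lie 1.4 kcal/mol apart, inside the margin; without the median shift the two values lie 2.6 kcal/mol apart.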